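The bonds that have to be made in `[Cl:3][C:2][Cl:4].CC(C)(c1ccc(C#N)cc1)[C:1]#[CH:8]>>CC(C)(c1ccc(C#N)cc1)[C:1]1=[CH:8][C@:2]1([Cl:3])[Cl:4]` are C2-C8 and C2-C1. The step drawn here, read from left to right, is an addition of a singlet carbene to an alkyne (a cyclopropene forms). On the left stand two molecules. The carbene `[Cl:3][C:2][Cl:4]` is a neutral carbon, C2, bonded to two chlorine atoms, Cl3 and Cl4, and to nothing else. The alkyne `[CH:8]#[C:1]C(C)(C)c1ccc(C#N)cc1` is terminal: C8 carries one hydrogen and is triply bonded to C1, and C1 is bonded on its other side to a carbon that bears two methyl groups and a benzene ring. That ring has a cyano group para to the point of attachment. On the right stands one molecule, `CC(C)([C:1]1=[CH:8][C:2]1([Cl:3])[Cl:4])c1ccc(C#N)cc1`, built round a three-membered ring. Its members are the three carbons C1, C8 and C2. The new bond C2-C8 forms at the hydrogen-bearing end of the alkyne, and the new bond C2-C1 forms at the end that carries the substituted carbon. C2 has four bonds on the right, two within the ring and two to Cl3 and Cl4. C8-C1 is drawn triple on the left and double on the right, and it is the double bond of the ring. No pair of bonded atoms is parted in the drawing: every bond of the left side has a counterpart on the right. One set of geometries, optimised at B3LYP-D3(BJ)/def2-SVP, serves both levels; the energies are electronic, in the gas phase; by reaction energy is meant the difference between the separate, relaxed molecules of the two sides. This step's reaction energy is -74.2 kcal/mol at B3LYP-D3(BJ)/def2-SVP and -65.1 kcal/mol at B3LYP-D3(BJ)/def2-TZVP; that is a shift of +9.1 kcal/mol. For this class (239 counted steps), the shift has a median of +8.1 kcal/mol, eight of ten from +6.8 kcal/mol to +9.2 kcal/mol; among those counted, this step lies inside that span. Given a further step of the class, the class's rule gives that step's reaction energy at B3LYP-D3(BJ)/def2-TZVP as the one at B3LYP-D3(BJ)/def2-SVP plus 8.1 kcal/mol, give or take 1.3 kcal/mol, as far as that span reaches from the median; the margin tells how well the one level can stand in for the other in this class, not how accurate either is. On this step: -74.2 kcal/mol plus 8.1 kcal/mol gives -66.1 kcal/mol, against -65.1 kcal/mol at B3LYP-D3(BJ)/def2-TZVP; the difference, 1.0 kcal/mol, is inside the margin.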